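Which bonds change in `C[C:7]#[N+:3][CH2-:4].CS[C:6](C)=[CH2:9]>>CS[C@@:6]1(C)[CH2:4][N:3]=[C:7](C)[CH2:9]1`, and what can be said of its barrier?

Two bonds have to be made, C7-C9 and C4-C6, while C9-C6 drops to a single bond. The step drawn here, read from left to right, is a 1,3-dipolar cycloaddition of a nitrile ylide to an alkene. In `[CH2-:4][N+:3]#[C:7]C`, C7 carries a methyl group and a triple bond to N3, which bears the formal positive charge; C4 is a methylene end, bonded to N3, with the formal negative charge. In `[CH2:9]=[C:6](C)SC`, C6 carries a methyl group and a methylthio group and is double-bonded to the methylene end C9. The new bonds close the five-membered ring of `CS[C@@:6]1(C)[CH2:4][N:3]=[C:7](C)[CH2:9]1`, which has lost both formal charges. In it, C6 is a stereocentre bearing the methyl and methylthio groups, C4 and C9, and C7 bears its methyl group, C9 and a carbon-nitrogen double bond.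

Gas phase, electronic energies, barriers from the separated molecules; the geometries come from B3LYP-D3(BJ)/def2-SVP. This step's barrier is 10.7 kcal/mol at B3LYP/def2-SVP and 3.5 kcal/mol at B3LYP-D3(BJ)/def2-SVP: it moves by -7.2 kcal/mol. The median move among 250 steps of its class computed alike is -7.2 kcal/mol; eight of ten of those steps lie between -8.7 kcal/mol and -6.1 kcal/mol: this step lies inside that span. For a next step computed alike, put the B3LYP-D3(BJ)/def2-SVP barrier at the B3LYP/def2-SVP barrier plus the class's median, allowance 1.5 kcal/mol: among the steps counted the allowance covered eight of ten or more. By themselves this step's two barriers differ by 7.2 kcal/mol; the median puts the sum at 3.5 kcal/mol, a distance of 0.0 kcal/mol: within the allowance. This step is itself among the 250 steps counted.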